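The groups on the reacting atoms can be read directly from `C=C[N:3]=[N+:7]=[N-:1].FC[C:6]#[CH:8]>>C=C[n:3]1[n:7][n:1][c:6](CF)[cH:8]1`. In the azide `C=C[N:3]=[N+:7]=[N-:1]`, N3 carries a vinyl group and is bonded to N7, which is bonded in turn to the terminal N1. In the alkyne `[CH:8]#[C:6]CF`, C6 carries the fluoromethyl group and C8 carries a hydrogen. The drawing joins N3 to C8 and N1 to C6, so two bonds form, N3-C8 and N1-C6. The product `C=C[n:3]1[cH:8][c:6](CF)[n:1][n:7]1` has a five-membered ring of N3, N7, N1, C6 and C8, with the vinyl group on N3 and the fluoromethyl group on C6.

As drawn, from left to right, this step is a 1,3-dipolar cycloaddition of an azide to an alkyne.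

The saddle point and the minima on both sides of it were optimised at B3LYP-D3(BJ)/def2-SVP, and each other level discussed here is a single point on those geometries. Two matters are open. How high is the barrier of this step at each level? And how far does each number stand from the value at the level of the geometry?

Unless something else is named, an energy here is an electronic energy at B3LYP-D3(BJ)/def2-SVP in the gas phase and a barrier is counted from the separated molecules. For the level of the optimisation, the calculation gives a 12.2 kcal/mol barrier at B3LYP-D3(BJ)/def2-SVP in the gas phase, in electronic energy, above the separated molecules. The first single point yields a 15.7 kcal/mol barrier at B3LYP/6-31G(d)//B3LYP-D3(BJ)/def2-SVP in the gas phase, in electronic energy, above the separated molecules. The next single point brings a 15.9 kcal/mol barrier at B3LYP-D3(BJ)/def2-TZVP//B3LYP-D3(BJ)/def2-SVP in the gas phase, in electronic energy, above the separated molecules. Turning to a different functional, the saddle point has an 18.5 kcal/mol barrier at M06-2X/6-311+G(d,p)//B3LYP-D3(BJ)/def2-SVP in the gas phase, in electronic energy, above the separated molecules. With another basis set, the computed value is a 20.8 kcal/mol barrier at M06-2X/def2-TZVP//B3LYP-D3(BJ)/def2-SVP in the gas phase, in electronic energy, above the separated molecules. The last of the levels supplies a 20.2 kcal/mol barrier at ωB97X-D/def2-TZVP//B3LYP-D3(BJ)/def2-SVP in the gas phase, in electronic energy, above the separated molecules.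

What does the step release as a whole? The level of the optimisation has a reaction energy of -74.4 kcal/mol at B3LYP-D3(BJ)/def2-SVP in the gas phase, in electronic energy, between the separate, relaxed molecules of the two sides. The single points, in the same sequence, begin with a reaction energy of -71.7 kcal/mol at B3LYP/6-31G(d)//B3LYP-D3(BJ)/def2-SVP in the gas phase, in electronic energy, between the separate, relaxed molecules of the two sides. Next stands a reaction energy of -66.8 kcal/mol at B3LYP-D3(BJ)/def2-TZVP//B3LYP-D3(BJ)/def2-SVP in the gas phase, in electronic energy, between the separate, relaxed molecules of the two sides. The sequence continues with a reaction energy of -73.8 kcal/mol at M06-2X/6-311+G(d,p)//B3LYP-D3(BJ)/def2-SVP in the gas phase, in electronic energy, between the separate, relaxed molecules of the two sides. After that comes a reaction energy of -71.5 kcal/mol at M06-2X/def2-TZVP//B3LYP-D3(BJ)/def2-SVP in the gas phase, in electronic energy, between the separate, relaxed molecules of the two sides. It closes with a reaction energy of -73.3 kcal/mol at ωB97X-D/def2-TZVP//B3LYP-D3(BJ)/def2-SVP in the gas phase, in electronic energy, between the separate, relaxed molecules of the two sides.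

How far, then, does each barrier stand from the value at the level of the geometry? Beginning with the first single point, with B3LYP-D3(BJ)/def2-SVP as the reference, B3LYP/6-31G(d)//B3LYP-D3(BJ)/def2-SVP gives a barrier, counted from the separated molecules, that is 3.5 kcal/mol higher, in electronic energy in the gas phase. For the next level in the sequence, with B3LYP-D3(BJ)/def2-SVP as the reference, B3LYP-D3(BJ)/def2-TZVP//B3LYP-D3(BJ)/def2-SVP gives a barrier, counted from the separated molecules, that is 3.7 kcal/mol higher, in electronic energy in the gas phase. Among the remaining single points, with B3LYP-D3(BJ)/def2-SVP as the reference, M06-2X/6-311+G(d,p)//B3LYP-D3(BJ)/def2-SVP gives a barrier, counted from the separated molecules, that is 6.3 kcal/mol higher, in electronic energy in the gas phase. Then, with B3LYP-D3(BJ)/def2-SVP as the reference, M06-2X/def2-TZVP//B3LYP-D3(BJ)/def2-SVP gives a barrier, counted from the separated molecules, that is 8.6 kcal/mol higher, in electronic energy in the gas phase. Finally, with B3LYP-D3(BJ)/def2-SVP as the reference, ωB97X-D/def2-TZVP//B3LYP-D3(BJ)/def2-SVP gives a barrier, counted from the separated molecules, that is 8.0 kcal/mol higher, in electronic energy in the gas phase.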